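The forecaster's first thought on seeing the structures was of a cycloaddition in one pass through a cyclic transition state. What stands on the page is this: partner A is `[CH2:8]=[CH:9]/[CH:3]=[CH:7]/OC`, which bears C3, C7, C8 and C9, and partner B is `C/[CH:4]=[CH:5]/C=O`, which bears C4 and C5. In the labelled form the reaction is `CO/[CH:7]=[CH:3]/[CH:9]=[CH2:8].C/[CH:4]=[CH:5]/C=O>>CO[C@H:7]1[CH:3]=[CH:9][CH2:8][C@H:4](C)[C@H:5]1C=O`. The bonds C8-C4 and C7-C5 form, and the product holds a ring of six atoms. C7 bears the methoxy group and C8 is the unsubstituted end of the same chain. C5 bears the aldehyde group and C4 bears a methyl group.

The forecaster reasoned that the methoxy group would push electron density into its chain, and that this density would collect at C8. It reasoned that the aldehyde group would pull density out of the other double bond, and that C4 would feel this pull the most. The forecaster concluded that C8-C4 should be the stronger partial bond at the transition state, and that C7-C5 should stay long. The methyl group on C4 was expected to work against this, so the forecaster expected an unevenness somewhat milder than it would be with no methyl group there.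

For the barrier the forecaster reasoned from an unsubstituted pair as its reference. The matched substituents were expected to bring that value down, and the endo arrangement, with the aldehyde's carbonyl group s-cis to the C4-C5 double bond, was expected to help further. The methyl group on C4 was expected to give some of this back. The forecaster judged that one bond would be advanced and the other scarcely started, and that the ring would still be unlike its product shape, so it expected a central transition state.

What has to be known now? The geometry of the saddle point comes before anything else, and there the two new bonds one at a time. The optimised structure has a C8-C4 distance of 2.00 Å at the transition state. On this distance: the forecast of 2.15 Å for C8-C4 is 0.15 Å longer than the calculated value and counts as a hit. How much closing remains for that bond? The path ends with a C8-C4 distance of 1.54 Å at the product end of the path.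

Then the other new bond. At the saddle point the calculation finds a C7-C5 distance of 2.67 Å at the transition state. The forecast of 2.55 Å for C7-C5 is 0.12 Å shorter than the calculated value and counts as a hit. Its end point is a C7-C5 distance of 1.56 Å at the product end of the path.

A distance alone does not say how much bonding there is, and for that a definition is needed: the charges are IAO charges and the bond orders are of Wiberg's kind, in the IAO basis, at B3LYP-D3(BJ)/def2-SVP. With that settled, which way does charge pass between the two molecules? The frontier orbitals speak to it: the gap from the HOMO of partner A to the LUMO of partner B at B3LYP-D3(BJ)/def2-SVP, 4.0 eV, is smaller than the gap from the HOMO of partner B to the LUMO of partner A at B3LYP-D3(BJ)/def2-SVP, 6.5 eV. In the same direction, partner A has given up 0.20 e of charge at the transition state.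

How high is the climb? A convention has to be fixed before any energy is named: what follows is electronic energy at ωB97M-V/def2-TZVP on geometries from B3LYP-D3(BJ)/def2-SVP in the gas phase wherever nothing else is named, with each barrier counted from the separated molecules. What does it cost to bend each molecule into shape? As for that, the electronic distortion energy of partner A at B3LYP-D3(BJ)/def2-SVP in the gas phase, 17.4 kcal/mol, is larger than that of partner B, 14.7 kcal/mol. Against these costs stands an electronic interaction energy of -21.8 kcal/mol between the two distorted partners at the transition state at B3LYP-D3(BJ)/def2-SVP in the gas phase. At the level of the geometry itself one finds a barrier of 10.4 kcal/mol in electronic energy above the separated molecules at B3LYP-D3(BJ)/def2-SVP in the gas phase. The single-point energy on that geometry yields a barrier of 17.4 kcal/mol in electronic energy above the separated molecules at ωB97M-V/def2-TZVP//B3LYP-D3(BJ)/def2-SVP in the gas phase. Concerning the height, the blind forecast of 18.0 kcal/mol for the barrier in electronic energy above the separated molecules at ωB97M-V/def2-TZVP//B3LYP-D3(BJ)/def2-SVP in the gas phase lies 0.6 kcal/mol over the calculated value and counts as a hit. What lies on the other side of the saddle point? The computed answer is a reaction energy in electronic energy between the separate, relaxed molecules of the two sides at ωB97M-V/def2-TZVP//B3LYP-D3(BJ)/def2-SVP in the gas phase that comes to -36.5 kcal/mol.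

One question is left: where along the way from reactants to product does the saddle point stand? Bond orders are the measure for that. For the one bond, C8-C4 has made 50% of its change in bond order at the transition state, and for the other, C7-C5 has made 16% of its change in bond order. On average the two forming bonds stand at 33% of their change in bond order. As to the position of the saddle point, the blind forecast that the transition state would be central does not hold: this is an early transition state.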